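`C[C:6]#[N+:7][CH2-:1].CCC[C:9](C)=[CH2:4]>>CCC[C@@:9]1(C)[C:6](C)=[N:7][CH2:1][CH2:4]1`

`C[C:6]#[N+:7][CH2-:1].COC(=O)C[C:9](C)=[CH2:4]>>COC(=O)C[C@@:9]1(C)[C:6](C)=[N:7][CH2:1][CH2:4]1`

The two reactions shown share their class: either one, taken from left to right as drawn, is a 1,3-dipolar cycloaddition of a nitrile ylide to an alkene.

Same in both reactions: the left-hand side holds two molecules, the nitrile ylide and an alkene. The ylide has a methyl group on its nitrile carbon C6, the positive charge on N7 and the negative charge on its methylene end C1. The alkene has a terminal methylene C4 double-bonded to C9, and C9 also bears a methyl group. The right-hand side is one neutral molecule with a five-membered ring made of C9, C6, N7, C1 and C4. Two bonds are new there: C6-C9 and C1-C4. None of the drawn bonds breaks. C9-C4 drops to a single bond, and the carbon-nitrogen triple bond of the ylide stands as a double bond in the ring. The one group that changes is the one on C9. In the propyl member it is a propyl chain. In the (methoxycarbonyl)methyl member it is a methylene carrying the ester group, with that methylene bonded to C9 and the ester group one atom further off. On the left the group sits on the alkene carbon C9; on the right it sits on the ring carbon C9, an atom whose bonds change.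

The structures of reactants and products were optimised once, in the gas phase, and both media use them; for both members the reaction energy is taken between the separate, relaxed molecules of the two sides, right-hand side less left-hand side; the reaction energies compared are electronic ones, from the single level B3LYP-D3(BJ)/def2-SVP; a difference of 1.0 kcal/mol or less is too close to call; above that, the lower reaction energy is the more negative or less positive one.

The propyl member's reaction energy in the gas phase amounts to -69.6 kcal/mol, the (methoxycarbonyl)methyl member's to -71.1 kcal/mol: a difference of 1.5 kcal/mol, and the (methoxycarbonyl)methyl member lies lower.

In a conductor-like polarizable continuum model of acetonitrile the reaction energy of the propyl member is -69.7 kcal/mol and that of the (methoxycarbonyl)methyl member -71.3 kcal/mol: a difference of 1.6 kcal/mol, and the (methoxycarbonyl)methyl member lies lower.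

The (methoxycarbonyl)methyl member's reaction energy less the propyl member's equals the energy of an exchange on paper, in which the (methoxycarbonyl)methyl member's reaction runs forwards and the propyl member's backwards.

The step from the gas phase to the conductor-like model of acetonitrile changes the reaction energy of the propyl member by -0.1 kcal/mol and that of the (methoxycarbonyl)methyl member by -0.2 kcal/mol: the difference goes from -1.5 kcal/mol to -1.6 kcal/mol, a change of 0.1 kcal/mol.

The count for this class covers 328 pairs built from 315 reactions: 0.4 kcal/mol is the median size of a difference's change, 0.5 kcal/mol that of a reaction energy's shift; in eight pairs out of ten the change is 0.7 kcal/mol or less; for the 225 pairs that can be ranked in the gas phase, the ranking in the conductor-like model of acetonitrile is the same in 216, reversed in none and too close to call in 9; this pair is one of the pairs counted for the class.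

For one more pair from the class, estimate the difference in the conductor-like model of acetonitrile by the one in the gas phase; eight times out of ten the two lie within 0.7 kcal/mol; of the 225 ranked pairs the ranking survives in 216; a difference changes by 0.4 kcal/mol in the median, a reaction energy on its own shifts by 0.5 kcal/mol: more, though not twice as much; what is measured is the change of medium, not the error of the continuum model.

This pair: a change of 0.1 kcal/mol in the difference, within the 0.7 kcal/mol that covers eight pairs in ten; in the gas phase as in the conductor-like model of acetonitrile, the lower reaction energy belongs to the (methoxycarbonyl)methyl member.

How often such an estimate holds was counted on some computed cases of the class; for further cases it may hold less often.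

B3LYP-D3(BJ)/def2-SVP puts the gas-phase reaction energies too high: on the same geometries ωB97M-V/def2-TZVP gives -76.8 kcal/mol for the propyl member and -77.1 kcal/mol for the (methoxycarbonyl)methyl member. By those values the two reaction energies are too close to rank. In acetonitrile, by the same solvent shifts as above, they become -76.9 kcal/mol for the propyl member and -77.3 kcal/mol for the (methoxycarbonyl)methyl member, so there the two reaction energies are too close to rank.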